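The forecaster thought first of a shift of the dimethylamino group from one carbon to another. The structures as drawn say what has to happen. In the reactant `C/[C:2]([C:9](=O)[N:3](C)C)=[CH:6]/O` the nitrogen N3 is bonded to the acyl carbon C9, and C9 is joined through C2 to the enol carbon C6, which bears the hydroxyl group. In the product `C[C:2](=[C:9]=O)[C@H:6](O)[N:3](C)C` the nitrogen stands on C6, now a carbon with four single bonds, and C9 belongs to a cumulated carbon-carbon-oxygen unit. N3-C6 forms and N3-C9 breaks, while C2-C6 drops to a single bond and C9-C2 rises to a double bond. The reacting atoms N3, C6, C2 and C9 make up a ring of four atoms at the transition state.

The forecaster reasoned that nitrogen would have to travel across C2 in this ring, so that both of its partial bonds should be stretched at once. It reasoned that the lone pair on nitrogen could ease the migration but that the step would remain costly. The forecaster judged the product to be less stabilised than the conjugated enol amide, and it expected the transition state to come late for that reason. The new bond to C6 should then be fairly developed, and the old bond to C9 was expected to be stretched already. The two distances from nitrogen were expected to lie close to one another, with the forming one the longer. The forecaster concluded that the four-centre geometry, the loss of amide conjugation and the climb to the product would combine into a high barrier.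

The geometry of the optimised saddle point comes first. On the side of the new bond, the calculation places N3-C6 at 2.12 Å at the transition state, against N3-C6 at 1.45 Å at the product end of the path. The blind forecast of 1.95 Å for N3-C6 at the transition state came out 0.17 Å too short. The old bond starts with N3-C9 at 1.42 Å at the reactant end of the path, and the saddle point has N3-C9 at 1.52 Å at the transition state. For this breaking bond, the forecast of 1.85 Å for N3-C9 came out 0.33 Å too long. The motion across the saddle point is described by a single imaginary frequency of 433i cm-1, and of the stretching of the two forming and breaking bonds in the imaginary mode, N3-C6 makes up 97%.

How far the bonding has changed is a separate question from distance. Throughout, by bond order is meant the Wiberg bond order in the IAO basis, by charge the IAO charge. The computed structure carries a bond order of 0.37 for N3-C6 at the transition state and a bond order of 0.84 for N3-C9. In terms of progress, N3-C6 stands at 36% of its change in bond order, and N3-C9 stands at 21% of its change in bond order. Over both bonds, the two forming and breaking bonds have made 28% of their change in bond order on average. On where the saddle point lies along the path, the blind forecast that the transition state would be late does not hold: the saddle point is early.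

The energies remain. As a convention, barriers are counted from the minimum at the reactant end of the path; unless something else is named they are given in electronic energy, in the gas phase, at B3LYP-D3(BJ)/def2-SVP. Between reactant and product the calculation finds a reaction energy in electronic energy between the minima at the two ends of the path at B3LYP-D3(BJ)/def2-SVP in the gas phase that comes to 26.4 kcal/mol. Single points on the same geometries yield a 52.9 kcal/mol barrier in electronic energy above the minimum at the reactant end of the path at M06-2X/def2-TZVP//B3LYP-D3(BJ)/def2-SVP in the gas phase. A second functional returns a 51.0 kcal/mol barrier in electronic energy above the minimum at the reactant end of the path at ωB97M-V/def2-TZVP//B3LYP-D3(BJ)/def2-SVP in the gas phase. The level of the geometry itself has a 50.7 kcal/mol barrier in electronic energy above the minimum at the reactant end of the path at B3LYP-D3(BJ)/def2-SVP in the gas phase. The blind forecast of 46.0 kcal/mol for the barrier in electronic energy above the minimum at the reactant end of the path at B3LYP-D3(BJ)/def2-SVP in the gas phase came out 4.7 kcal/mol too low.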